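What could the forecaster see? The drawn structures, the list of bonds that change, the level and the medium. What not? Any number from the calculation. I put myself in the same seat and read the step for myself.

The reaction is `C=[C:1]=[CH:7][C@@:6]1(O)O[CH2:3]1>>C=[C:1]1[CH:7]=[C:6](O)O[CH2:3]1`. The reactant `C=[C:1]=[CH:7][C@:6]1(O)[CH2:3]O1` has a three-membered ring made of C6, C3 and an oxygen. C6 also bears a hydroxyl group and C7. C7 is doubly bonded to C1, and C1 is doubly bonded to a terminal methylene carbon. In the product `C=[C:1]1[CH:7]=[C:6](O)O[CH2:3]1` I count a five-membered ring: C1, C7, C6, the oxygen, C3. Two bonds decide it. C3-C6 breaks. C3-C1 forms. The drawing also shows that C1-C7 drops to a single bond and that C6-C7 rises to a double bond. The four reacting atoms C3, C6, C7 and C1 make a ring of four at the transition state.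

Now the forecaster's reasoning. The forecaster reasoned that the breaking bond belongs to a small ring and should therefore be cheap to stretch. It reasoned that C6 would take on positive character as the bond lengthens, and that the two oxygens on C6 would stabilise it. The forecaster thought that C3 would carry electron density toward C1, and that C1 should accept it readily. It expected the short tether through C7 and C6 to keep C1 within reach of C3. Against that, the forecaster argued that the migrating carbon would have to slide over the C1-C7 fragment, so the barrier should not vanish. On the look of the transition state, the forecaster judged that a product much more stable than the reactant would push the structure toward the reactant side. It also reasoned that C3 would need to be substantially detached from C6 before bonding to C1, so the two effects should balance into a central structure.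

I turn to the geometry. The saddle point shows C3-C6 at 1.94 Å and C3-C1 at 2.44 Å at the transition state. For the bonding I need a convention: charges are IAO charges and bond orders are Wiberg bond orders in the IAO basis, at B3LYP-D3(BJ)/def2-SVP on the data set's geometries. On how far each has changed: C3-C6 has made 53% of its change in bond order at the transition state, and C3-C1 has made 27% of its change in bond order. I note the comparison: at the transition state, C3-C6 is further along than C3-C1. The average comes next: on average the two forming and breaking bonds stand at 40% of their change in bond order at the transition state. The two flanking bonds appear as C1-C7 with a bond order of 1.68 and C6-C7 with a bond order of 1.18. For the charges the calculation gives C6 with a charge of 0.42 e and C3 with a charge of -0.22 e.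

Now I need energies, and their convention comes with them: barriers are counted from the reactant as the data set optimised it on its own; unless something else is named they are given in electronic energy, in the gas phase, at B3LYP-D3/TZVP. Bond orders and charges are ours, at B3LYP-D3(BJ)/def2-SVP on the geometries of the RGD1 data set; the energies are that set's own, at B3LYP-D3/TZVP; the set assigned the saddle point to this reaction with a trained classifier, and it reports no path followed from it at a DFT level. The data set lists this step in the opposite direction: the side told here as the reactant is the one that it lists as the product, and the barrier told here is counted from the data set's own energies of the saddle point and of that side.

How high is the climb? The calculation gives a 46.4 kcal/mol barrier in electronic energy at B3LYP-D3/TZVP in the gas phase (above the reactant as the data set optimised it on its own). For the two sides it gives a reaction energy in electronic energy at B3LYP-D3/TZVP in the gas phase (between the molecules of the two sides, each as the data set optimised it on its own) that comes to -38.9 kcal/mol. The way back faces an 85.3 kcal/mol reverse barrier in electronic energy at B3LYP-D3/TZVP in the gas phase (above the product as the data set optimised it on its own).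

I go through the items one at a time. On the barrier: the blind forecast of 27.0 kcal/mol for the barrier in electronic energy at B3LYP-D3/TZVP in the gas phase (above the reactant as the data set optimised it on its own) was 19.4 kcal/mol too low. On the breaking bond: the blind forecast of 2.05 Å for C3-C6 at the transition state was 0.11 Å too long, which counts as a hit. On the forming bond: the forecast of 2.25 Å for C3-C1 was 0.19 Å too short. On the position of the saddle point: the blind forecast that the transition state would be central holds: the transition state is central.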